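`COC(=O)C[N+:2](=[CH2:8])[O-:5].FC(F)(F)[CH:3]=[CH2:1]>>COC(=O)C[N:2]1[CH2:8][CH2:1][C@H:3](C(F)(F)F)[O:5]1`

`c1ccc([N+:2](=[CH2:8])[O-:5])cc1.FC(F)(F)[CH:3]=[CH2:1]>>FC(F)(F)[C@@H:3]1[O:5][N:2](c2ccccc2)[CH2:8][CH2:1]1`

The two reactions shown share their class: either one, taken from left to right as drawn, is a 1,3-dipolar cycloaddition of a nitrone to an alkene.

The same alkene stands on the left-hand side of both reactions: C1, a methylene end, is double-bonded to C3, which bears the trifluoromethyl group. Beside it stands a nitrone in each case, with its methylene carbon C8 double-bonded to N2, a positive formal charge on N2 and a negative formal charge on O5. The right-hand side of each reaction holds one uncharged molecule, with a five-membered ring of N2, C8, C1, C3 and O5.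

The changes are told once, for both reactions. Two bonds form: C8-C1 and O5-C3. C8-N2 drops to a single bond, and C1-C3 drops to a single bond. Both formal charges are gone, and no pair of atoms bonded on the left-hand side stands unbonded on the right-hand side.

The one group that is changed is the substituent on N2. The (methoxycarbonyl)methyl member has a (methoxycarbonyl)methyl group there, joined through its methylene carbon; the phenyl member has a phenyl ring, joined through a ring carbon. On the left-hand side this group sits directly on N2, an atom of the C8-N2 double bond, and next to C8 and O5, the atoms that take up the new bonds. On the right-hand side it sits on the ring nitrogen N2, which stands between C8 and O5.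

Right-hand side less left-hand side, taken between the separate, relaxed molecules of the two sides: that is either member's reaction energy; neither the kind of energy nor the medium changes: each number is an electronic reaction energy in the gas phase; which member has the lower, that is the more negative, reaction energy is said only for differences above 1.0 kcal/mol; structures are not part of the comparison: reactants and products are those optimised at B3LYP-D3(BJ)/def2-SVP for both levels.

For the reaction energy at B3LYP/def2-SVP the calculation returns -31.3 kcal/mol for the (methoxycarbonyl)methyl member and -32.2 kcal/mol for the phenyl member; neither is named as the lower, since 0.9 kcal/mol is too close to call.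

The reaction energies at B3LYP-D3(BJ)/def2-SVP are -36.6 kcal/mol (the (methoxycarbonyl)methyl member) and -38.6 kcal/mol (the phenyl member); the difference comes to 2.0 kcal/mol, and the lower value belongs to the phenyl member.

On paper, the phenyl member's reaction forwards and the (methoxycarbonyl)methyl member's backwards add up to an exchange, whose energy is the phenyl member's reaction energy less the (methoxycarbonyl)methyl member's.

The (methoxycarbonyl)methyl member's reaction energy shifts by -5.3 kcal/mol between B3LYP/def2-SVP and B3LYP-D3(BJ)/def2-SVP; the phenyl member's shifts by -6.4 kcal/mol; the difference reads -0.9 kcal/mol at B3LYP/def2-SVP and -2.0 kcal/mol at B3LYP-D3(BJ)/def2-SVP and so changes by 1.1 kcal/mol.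

Within the class (542 counted pairs from 654 reactions), one reaction energy shifts by 7.2 kcal/mol and a pair's difference by 0.6 kcal/mol (median sizes); in eight pairs out of ten the difference changes by 1.2 kcal/mol at most; ranking is possible at B3LYP/def2-SVP for 382 pairs: at B3LYP-D3(BJ)/def2-SVP the ranking comes out the same in 344, opposite in 2, too close to call in 36; this pair is one of the pairs counted for the class.

Given a further pair from this class, the difference at B3LYP/def2-SVP is kept as the estimate at B3LYP-D3(BJ)/def2-SVP, with 1.2 kcal/mol either way covering eight cases out of ten; the ranking is kept in 344 of 382 ranked pairs; a difference changes by 0.6 kcal/mol in the median, a reaction energy on its own shifts by 7.2 kcal/mol: at least twice as much; the counts compare one setting with the other and give no verdict on either level.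

In this pair the difference changes by 1.1 kcal/mol, within the rule's 1.2 kcal/mol; the call is too close at B3LYP/def2-SVP; at B3LYP-D3(BJ)/def2-SVP the lower reaction energy belongs to the phenyl member.

How often such an estimate holds was counted on some computed cases of the class; for further cases it may hold less often.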